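`C/[C:7](N)=[N:8]\[C:4](N)=[N:5]/O`

One bond has to be made, C7-N5, and three others have to change their order, C7-N8, C4-N8 and C4-N5, in the reaction `C/[C:7](N)=[N:8]\[C:4](N)=[N:5]/O>>C[C:7]1(N)[N:5](O)[C:4](N)=[N:8]1`. What is called its class here: steps of two public data sets, computed anew, whose bonds form, break and change in order between the same elements and in the same pattern as this one's.

The reactant is an open chain with no ring and no formal charge, built from three carbon atoms, four nitrogen atoms and one oxygen atom. Its backbone runs C7, N8, C4, N5: a double bond joins C7 to N8, a single bond joins N8 to C4, and another double bond joins C4 to N5. C7 carries a methyl group and an amino group in addition to its double bond. N8 carries no substituent and no hydrogen; it links the two carbon atoms of the backbone. C4 carries an amino group. N5, at the other end, carries a hydroxyl group. The two ends of this backbone, C7 and N5, are the atoms that the new bond joins. No atom enters or leaves, and reactant and product are isomers. The methyl, amino and hydroxyl groups stay on the atoms that carry them in the reactant, and no bond to any of them changes.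

C7-N5 forms. C7-N8 drops to a single bond, C4-N5 drops to a single bond, and C4-N8 rises to a double bond. At the saddle point the reacting atoms form a ring of four atoms.

New in the product is a ring of four atoms, closed by C7-N5. C7 now bears four single bonds, to its methyl group, its amino group, N5 and N8; N5, with its hydroxyl group, is now bonded by single bonds to both ring carbons; and the one double bond of the ring lies between C4 and N8.

On geometries from B3LYP-D3(BJ)/def2-SVP throughout: electronic energies in the gas phase, with barriers from the minimum at the reactant end of the path. From M06-2X/def2-TZVP to ωB97M-V/def2-TZVP this step's barrier goes from 45.7 kcal/mol to 43.3 kcal/mol: by -2.4 kcal/mol. The 33 steps of its class computed alike show -1.9 kcal/mol in the median for that change, eight of ten between -2.3 kcal/mol and -1.4 kcal/mol: this step lies under the lower end of that span. A next step of this class computed alike: its barrier at M06-2X/def2-TZVP plus the class's median, give or take 0.5 kcal/mol, is what to expect at ωB97M-V/def2-TZVP: it held in eight of ten or more of these steps. On this step itself 45.7 kcal/mol with the median added gives 43.8 kcal/mol, 0.5 kcal/mol from the 43.3 kcal/mol at ωB97M-V/def2-TZVP: within that allowance; the allowance is the longer of the span's two sides, so a step beyond the span's nearer end can still lie within the allowance; taken as it is, the barrier at M06-2X/def2-TZVP misses that at ωB97M-V/def2-TZVP by 2.4 kcal/mol; this step is itself among the 33 steps counted.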